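`FC(F)(F)/[CH:6]=[CH:5]/[CH:2]=[CH2:8].O=[N+]([O-])[CH:7]=[CH2:3]>>O=[N+]([O-])[C@H:7]1[C@@H:6](C(F)(F)F)[CH:5]=[CH:2][CH2:8][CH2:3]1`

`CS(=O)(=O)/[CH:6]=[CH:5]/[CH:2]=[CH2:8].O=[N+]([O-])[CH:7]=[CH2:3]>>CS(=O)(=O)[C@@H:6]1[CH:5]=[CH:2][CH2:8][CH2:3][C@@H:7]1[N+](=O)[O-]`

One class holds both reactions shown: taken from left to right as drawn, either one is a Diels-Alder reaction.

One thing separates the two drawings: the group on C6, a trifluoromethyl group in the trifluoromethyl member and a methylsulfonyl group in the methylsulfonyl member. On the left of each arrow I have two separate molecules. One is an open four-carbon chain, C8, C2, C5, C6 in that order, with double bonds at C8-C2 and C5-C6 and the varied group on its end carbon C6. The other is nitroethene, with its double bond at C3-C7 and the nitro group on C7. On the right of each arrow there is one molecule, a ring of six carbons. Reading the two sides against each other, the same bonds change in both members. Two new bonds form, C8-C3 and C6-C7, and these close the ring. C8-C2, C5-C6 and C3-C7 each drop to a single bond, C2-C5 rises to a double bond, and no bond between two atoms is lost outright. The varied group sits directly on an atom whose bonds change, on both sides of the arrow: C6 holds it on the left as a chain end, and on the right as a ring carbon bonded to C5 and C7.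

Lower means more negative or less positive, and a lower member is named only where the two differ by more than 1.0 kcal/mol; the level B3LYP-D3(BJ)/def2-SVP and the gas phase are common to the four reaction energies; neither kind of energy has structures of its own: structures and harmonic frequencies are those of B3LYP-D3(BJ)/def2-SVP; right-hand side less left-hand side, taken between the separate, relaxed molecules of the two sides: that is either member's reaction energy; in the free energies the temperature is 298.15 K and each molecule is an ideal gas at 1 atm; both reactions join two molecules into one; the entropy lost with the free motion of two molecules enters only the free energy, with a plus sign.

The reaction energies in electronic energy are -48.2 kcal/mol (the trifluoromethyl member) and -52.7 kcal/mol (the methylsulfonyl member): the methylsulfonyl member is lower in reaction energy by 4.5 kcal/mol.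

In free energy, -28.1 kcal/mol is computed as the reaction energy of the trifluoromethyl member, -32.5 kcal/mol as that of the methylsulfonyl member: a difference of 4.4 kcal/mol, and the methylsulfonyl member lies lower.

Subtracting the trifluoromethyl member's reaction energy from the methylsulfonyl member's gives the energy of a formal exchange: the methylsulfonyl member's reaction forwards, the trifluoromethyl member's backwards.

On going from electronic energy to free energy the reaction energy of the trifluoromethyl member shifts by +20.1 kcal/mol, the one of the methylsulfonyl member by +20.2 kcal/mol: the difference goes from -4.5 kcal/mol to -4.4 kcal/mol, a change of 0.1 kcal/mol.

From 3,821 reactions of this class 3,577 pairs were formed and counted: one reaction energy shifts by 18.9 kcal/mol and a pair's difference by 0.4 kcal/mol (median sizes); in eight pairs out of ten the difference changes by 0.8 kcal/mol at most; of 2,301 pairs with a lower member in electronic energy, that member is still the lower in free energy in 2,071, the other one in none, and the call is too close in 230; this pair was itself counted.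

Looking ahead to the next pair of this class, carry the difference in electronic energy over unchanged; eight times out of ten the difference in free energy lies within 0.8 kcal/mol of that; the ranking is kept in 2,071 of 2,301 ranked pairs; single reaction energies are shifted at least twice as much, 18.9 kcal/mol against 0.4 kcal/mol in the median; what is measured is the change of the kind of energy, not the error of the harmonic treatment.

This pair: a change of 0.1 kcal/mol in the difference, within the 0.8 kcal/mol that covers eight pairs in ten; the ranking is the same both times: the methylsulfonyl member lies lower in electronic energy and in free energy.

How often such an estimate holds was counted on some computed cases of the class; for further cases it may hold less often.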